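`Cl/[CH:5]=[CH:4]/[CH:9]=[CH2:6].O=C[C:8](Br)=[CH2:1]`

Which bonds have to be made here, and which have to give way? Two bonds form between the molecules: C6-C8 is a new bond and C5-C1 is a new bond. Inside the diene `Cl/[CH:5]=[CH:4]/[CH:9]=[CH2:6]`, C6-C9 drops to a single bond and C4-C5 drops to a single bond, while C9-C4 rises to a double bond. In the other reactant, `O=C[C:8](Br)=[CH2:1]`, C8-C1 drops to a single bond. C5 carries the chlorine; C8 carries the bromine and the aldehyde group. The product `O=C[C@@:8]1(Br)[CH2:6][CH:9]=[CH:4][C@@H:5](Cl)[CH2:1]1` is a six-membered carbon ring with one double bond left in it.

What has to be known about the saddle point itself? Its shape comes from an optimisation at B3LYP-D3(BJ)/def2-SVP in the gas phase: the reacting atoms form a ring of six atoms there, the approach is endo and the diene is s-cis. The minima on both sides were optimised in that same way, and every other level named below is a single point on those geometries.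

How high is the barrier, and how much of that answer belongs to the level chosen? Before any energy can be read, the convention must be fixed: energies are given in electronic energy at B3LYP-D3(BJ)/def2-SVP in the gas phase, unless something else is named, and a barrier is counted from the separated molecules. For the way from the two separate reactants to the saddle point, the calculation yields a barrier in electronic energy above the separated molecules at B3LYP-D3(BJ)/def2-SVP in the gas phase that comes to 9.5 kcal/mol.

What does the level with the other basis set say? On the same geometries it returns a barrier in electronic energy above the separated molecules at B3LYP-D3(BJ)/def2-TZVP//B3LYP-D3(BJ)/def2-SVP in the gas phase that comes to 13.7 kcal/mol. What of the remaining levels, taken one by one? The next in line has a barrier in electronic energy above the separated molecules at M06-2X/6-31G(d)//B3LYP-D3(BJ)/def2-SVP in the gas phase that comes to 12.8 kcal/mol. After it stands a barrier in electronic energy above the separated molecules at PBE0-D3(BJ)/def2-SVP//B3LYP-D3(BJ)/def2-SVP in the gas phase that comes to 7.8 kcal/mol. The list closes with a barrier in electronic energy above the separated molecules at ωB97X-D/def2-SVP//B3LYP-D3(BJ)/def2-SVP in the gas phase that comes to 14.1 kcal/mol.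

And what is released once both new bonds are closed? The optimised structures lead to a -47.9 kcal/mol reaction energy in electronic energy between the separate, relaxed molecules of the two sides at B3LYP-D3(BJ)/def2-SVP in the gas phase. With the other basis set comes a -40.5 kcal/mol reaction energy in electronic energy between the separate, relaxed molecules of the two sides at B3LYP-D3(BJ)/def2-TZVP//B3LYP-D3(BJ)/def2-SVP in the gas phase. The three remaining levels bring a -52.9 kcal/mol reaction energy in electronic energy between the separate, relaxed molecules of the two sides at M06-2X/6-31G(d)//B3LYP-D3(BJ)/def2-SVP in the gas phase, then a -57.1 kcal/mol reaction energy in electronic energy between the separate, relaxed molecules of the two sides at PBE0-D3(BJ)/def2-SVP//B3LYP-D3(BJ)/def2-SVP in the gas phase, then a -53.8 kcal/mol reaction energy in electronic energy between the separate, relaxed molecules of the two sides at ωB97X-D/def2-SVP//B3LYP-D3(BJ)/def2-SVP in the gas phase.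

Which way, and by how much, does each level stand off from the one that found the geometry? Set against B3LYP-D3(BJ)/def2-SVP, B3LYP-D3(BJ)/def2-TZVP//B3LYP-D3(BJ)/def2-SVP raises the barrier, counted from the separated molecules, by 4.1 kcal/mol, both in electronic energy in the gas phase. Set against B3LYP-D3(BJ)/def2-SVP, M06-2X/6-31G(d)//B3LYP-D3(BJ)/def2-SVP raises the barrier, counted from the separated molecules, by 3.2 kcal/mol, both in electronic energy in the gas phase. Set against B3LYP-D3(BJ)/def2-SVP, PBE0-D3(BJ)/def2-SVP//B3LYP-D3(BJ)/def2-SVP lowers the barrier, counted from the separated molecules, by 1.7 kcal/mol, both in electronic energy in the gas phase. Set against B3LYP-D3(BJ)/def2-SVP, ωB97X-D/def2-SVP//B3LYP-D3(BJ)/def2-SVP raises the barrier, counted from the separated molecules, by 4.6 kcal/mol, both in electronic energy in the gas phase.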